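Which bonds have to be made and broken, label by label, in `CN[C:3](=[O:2])[CH2:8]O>>CN[C-:3]=[O+:2][CH2:8]O`? The bonds that change in this step: a carbon-oxygen bond forms and a carbon-carbon bond breaks; the members of its class, steps that start from one molecule, drawn from two public data sets and recomputed here, share this pattern. The sorting looks at the changing bonds and at which of them share an atom, at nothing beyond in the molecule; the members hold up to 9 non-hydrogen atoms. O2-C8 is the bond you have to make, and C3-C8 is the bond you have to break. What is the reactant? It is a secondary amide with a hydroxyl group on the carbon next to the carbonyl group. What sits at each reacting atom? C3 is the carbonyl carbon: it is double-bonded to O2 and singly bonded to the amide nitrogen and to C8. That nitrogen bears a methyl group and one hydrogen. O2 is the carbonyl oxygen and has no other neighbour. C8 is a methylene carbon, with two hydrogens and the hydroxyl group. What is new in the product? C8 is now bonded to O2, which bears a formal positive charge, while C3 has lost its carbon substituent and bears a formal negative charge. What do the reacting atoms do on the way between these two structures? At the saddle point, C3, O2 and C8 form a ring of three atoms. Counted from the minimum at the reactant end of the path: electronic energies, gas phase, geometries from B3LYP-D3(BJ)/def2-SVP throughout. This step's barrier is 97.1 kcal/mol at M06-2X/def2-TZVP and 95.3 kcal/mol at ωB97M-V/def2-TZVP: it moves by -1.8 kcal/mol. Among the 46 steps of its class computed alike the median move is -0.8 kcal/mol; between -3.0 kcal/mol and +0.3 kcal/mol lie eight of ten: this step lies inside that span. Here the allowance outweighs the class's median move, -0.8 kcal/mol; the barrier at ωB97M-V/def2-TZVP of a next step computed alike is estimated by its barrier at M06-2X/def2-TZVP with the class's median added, give or take 2.2 kcal/mol: in the class itself that held for eight of ten or more of the steps. Left as it stands, this step's 97.1 kcal/mol at M06-2X/def2-TZVP lies 1.8 kcal/mol from its barrier at ωB97M-V/def2-TZVP; adding the median gives 96.3 kcal/mol and leaves 1.0 kcal/mol: within the allowance. This step belongs to the 46 steps counted.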